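`COc1cccc([C:2](=[O:1])[CH2:5][SiH:7](C)C)c1`

The Si7-O1 bond forms and the Si7-C5 bond breaks in this reaction: `COc1cccc([C:2](=[O:1])[CH2:5][SiH:7](C)C)c1>>COc1cccc([C:2]([O:1][SiH:7](C)C)=[CH2:5])c1`. The step drawn here, read from left to right, is a 1,3-shift of a silyl group from carbon to oxygen.

What are you looking at on the left? A ketone. C2 is the carbonyl carbon, double-bonded to O1, and it carries a benzene ring on one side and the methylene carbon C5 on the other. That six-membered ring bears a methoxy group meta to C2. And what sits on C5? Two hydrogens and the silicon atom Si7. Si7 carries two methyl groups and one hydrogen, and its fourth bond goes to C5. O1 is bonded to C2 alone, so you can see that the silicon and the oxygen start out with no bond between them.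

Now take the product, and ask what is new in it. C5-C2 rises to a double bond, and C2-O1 drops to a single bond. You now have a silyl enol ether: O1 bears C2 and Si7, and C5 is a terminal methylene group. What stays untouched? The benzene ring with its methoxy group stays on C2, and Si7 keeps its two methyl groups and its hydrogen.

The geometries come from B3LYP-D3(BJ)/def2-SVP; the barriers, electronic energies in the gas phase, count from the reactant at its lowest located minimum. 31.5 kcal/mol at B3LYP/def2-SVP, 32.5 kcal/mol at B3LYP-D3(BJ)/def2-SVP: this step's barrier moves by +1.0 kcal/mol between the two. In its class, 83 steps computed alike, the same change comes to +1.0 kcal/mol in the median and to between +0.1 kcal/mol and +1.7 kcal/mol in eight of ten: this step lies inside that span. Add the class's median to a barrier at B3LYP/def2-SVP: in eight of ten or more of these steps the sum lay within 0.9 kcal/mol of the barrier at B3LYP-D3(BJ)/def2-SVP; on a next step of the class allow for as much. On this step itself 31.5 kcal/mol with the median added gives 32.5 kcal/mol, 0.0 kcal/mol from the 32.5 kcal/mol at B3LYP-D3(BJ)/def2-SVP: within that allowance; taken as it is, the barrier at B3LYP/def2-SVP misses that at B3LYP-D3(BJ)/def2-SVP by 1.0 kcal/mol; this step is itself among the 83 steps counted.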